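`O=[C:3]=[C:9](Cl)Cl.C[C:1]#[CH:2]`

Two chlorine atoms sit on C9 and one methyl group sits on C1 in the reaction `O=[C:3]=[C:9](Cl)Cl.C[C:1]#[CH:2]>>C[C:1]1=[CH:2][C:9](Cl)(Cl)[C:3]1=O`. As drawn, from left to right, this step is a [2+2] cycloaddition of a ketene with an alkyne to a cyclobutenone. The ketene `O=[C:3]=[C:9](Cl)Cl` is a cumulated chain: the oxygen atom is double-bonded to C3, and C3 is double-bonded to C9. C3 bears no substituent beyond the oxygen atom, and C9 bears the two chlorine atoms and no hydrogen. The alkyne `C[C:1]#[CH:2]` has a triple bond between C1 and C2. C1 is the internal alkyne carbon and bears the methyl group, while C2 is the terminal carbon and bears one hydrogen atom. The reacting atoms are four carbons, two from each molecule: C3 and C9 from the ketene, C1 and C2 from the alkyne. The chlorine atoms, the oxygen atom, the methyl group and the hydrogen atom all remain on the carbons that carry them in the reactants. Two bonds form. C9-C2 is a new bond that joins the chlorine-bearing carbon of the ketene to the hydrogen-bearing end of the alkyne. C3-C1 is a new bond that joins the oxygen-bearing carbon of the ketene to the methyl-bearing end of the alkyne. C9-C3 drops to a single bond, and C1-C2 drops to a double bond. The product `C[C:1]1=[CH:2][C:9](Cl)(Cl)[C:3]1=O` contains a new four-membered ring of C1, C2, C9 and C3. In this ring C3 is a carbonyl carbon, C9 is a saturated carbon with its two chlorine atoms, and C1 and C2 are the doubly bonded carbons, with the methyl group on C1 and the hydrogen atom on C2. In this class two molecules meet at the saddle point; level, geometries and harmonic frequencies: B3LYP-D3(BJ)/def2-SVP; ideal gases, 298.15 K, 1 atm each; barriers count from the separated molecules. From electronic to Gibbs free energy a barrier adds three changes: zero-point energy, thermal enthalpy, and entropy times minus the temperature. 13.5 kcal/mol in electronic energy, 25.0 kcal/mol in free energy: a correction of +11.5 kcal/mol. Two molecules become one unit at the saddle point, so free motion turns into vibration: the entropy term alone comes to +11.7 kcal/mol. Over 70 counted reactions of the class: a median of +11.9 kcal/mol, +10.2 kcal/mol to +13.6 kcal/mol for four in five; here it lies inside that range. What to try on a further reaction of the class: add 11.9 kcal/mol, allow a margin of 1.7 kcal/mol; at least four cases in five stayed inside that. Here: 13.5 kcal/mol plus 11.9 kcal/mol makes 25.4 kcal/mol, against 25.0 kcal/mol computed: 0.4 kcal/mol apart, inside the margin.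

How often such an estimate holds was counted on some computed cases of the class; for further cases it may hold less often.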